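`C[C@@H:3]1[CH:8]=[C:6](C=O)[O:4]1>>C/[CH:3]=[CH:8]/[C:6](C=O)=[O:4]`

`C[Si](C)(C)C[C:6]1=[CH:8][C@H:3](C)[O:4]1>>C[Si](C)(C)C[C:6](/[CH:8]=[CH:3]/C)=[O:4]`

The pair shown is made of two reactions of a single class: from left to right as drawn, a four-electron ring opening of a 2H-oxete each time.

The two reactions differ in one group, the substituent on C6: a formyl group in the formyl member, a (trimethylsilyl)methyl group in the (trimethylsilyl)methyl member. Each left-hand side is a four-membered ring of three carbons and one oxygen, with one carbon-carbon double bond in the ring. The ring atoms run O4, C3, C8, C6 and back to O4; C3 carries a methyl group and a hydrogen, and the double bond joins C6 and C8. Each right-hand side is an open chain, an unsaturated ketone with O4 as its carbonyl oxygen. In both members the O4-C3 bond breaks and the ring is gone. C6-C8 drops to a single bond, O4-C6 rises to a double bond, and C8-C3 rises to a double bond, drawn trans. The changed group stands directly on C6 on each side: on a ring carbon of the double bond at the left, on the carbonyl carbon at the right. In the formyl member the attached atom is the formyl carbon, and the right-hand side holds two adjacent carbonyl groups. In the (trimethylsilyl)methyl member a methylene carbon is attached to C6, and the silicon atom, bearing three methyl groups, stands two bonds from C6.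

Both reaction energies are defined alike: the difference between the reactant and the product, each at its lowest located minimum, with the left-hand side subtracted; two reaction energies within 1.0 kcal/mol of each other are too close to call; otherwise the more negative one is named as the lower; structures are not part of the comparison: reactants and products are those of B3LYP-D3(BJ)/def2-SVP, and so are the harmonic frequencies; only the kind of energy changes; level and medium stay B3LYP-D3(BJ)/def2-SVP and the gas phase; free energy is meant at 298.15 K, with each molecule as an ideal gas at 1 atm.

For the reaction energy in electronic energy the calculation returns -26.9 kcal/mol for the formyl member and -28.2 kcal/mol for the (trimethylsilyl)methyl member: the (trimethylsilyl)methyl member is lower in reaction energy by 1.3 kcal/mol.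

In free energy the formyl member shows a reaction energy of -28.2 kcal/mol, the (trimethylsilyl)methyl member one of -29.3 kcal/mol, so that the (trimethylsilyl)methyl member lies 1.1 kcal/mol lower.

On paper, the (trimethylsilyl)methyl member's reaction forwards and the formyl member's backwards add up to an exchange, whose energy is the (trimethylsilyl)methyl member's reaction energy less the formyl member's.

Between electronic energy and free energy the shifts in reaction energy are -1.3 kcal/mol for the formyl member, -1.1 kcal/mol for the (trimethylsilyl)methyl member; the difference between the two changes by 0.2 kcal/mol, from -1.3 kcal/mol to -1.1 kcal/mol.

For this class the count runs over 368 pairs, which draw on 264 reactions: the median shift of a reaction energy is 1.4 kcal/mol in size, the median change of a difference 0.4 kcal/mol; eight in ten differences change by 0.7 kcal/mol or less; a lower member can be named in electronic energy in 303 pairs: in free energy the same member is lower in 290, the other in none, and the call is too close in 13; that count includes this pair.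

In the case of one more pair from this class, estimate the difference in free energy by the one in electronic energy; eight times out of ten the two lie within 0.7 kcal/mol; in 290 of the 303 ranked pairs the lower member stays the same; the 0.4 kcal/mol of a difference compares with 1.4 kcal/mol for a reaction energy on its own: at least double; what is measured is the change of the kind of energy, not the error of the harmonic treatment.

This pair: a change of 0.2 kcal/mol in the difference, within the 0.7 kcal/mol that covers eight pairs in ten; the (trimethylsilyl)methyl member stays the lower member, in electronic energy and in free energy.

How often such an estimate holds was counted on some computed cases of the class; for further cases it may hold less often.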